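Notes for later, groups on or next to the reacting atoms, as drawn in `C/[N+:2]([CH2-:7])=[CH:8]/C#N.FC(F)(F)[CH:5]=[CH2:1]>>C[N:2]1[CH2:7][C@@H:5](C(F)(F)F)[CH2:1][C@H:8]1C#N`: a cyano group on C8, a methyl group on N2, a trifluoromethyl group on C5, while C7 and C1 are plain methylene ends, each with two hydrogens.

As drawn, from left to right, this step is a 1,3-dipolar cycloaddition of an azomethine ylide to an alkene.

The ylide `[CH2-:7]/[N+:2](C)=[CH:8]\C#N` is a three-atom chain running C7, N2, C8. C7 carries the formal negative charge. N2 carries the formal positive charge and the methyl group. C8 is doubly bonded to N2 and holds one hydrogen and the cyano group. The alkene `[CH2:1]=[CH:5]C(F)(F)F` is a two-carbon unit: C1 is the terminal methylene, and C5 holds one hydrogen and the trifluoromethyl group.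

Watch the pairing across the two molecules: the cyano-bearing end of the ylide meets the methylene end of the alkene, and the methylene end of the ylide meets the alkene carbon with the trifluoromethyl group. So C8-C1 forms and C7-C5 forms, two new carbon-carbon bonds in the same step. C1-C5 drops to a single bond, and so does N2-C8. The transition state of this step has the exo shape.

New in the product `C[N:2]1[CH2:7][C@@H:5](C(F)(F)F)[CH2:1][C@H:8]1C#N` is a saturated five-membered ring containing the nitrogen, with no formal charges left: N2 has its methyl group, C8 is now a stereocentre bearing the cyano group and one hydrogen, C5 is a second stereocentre bearing the trifluoromethyl group and one hydrogen, and C7 and C1 are ring methylenes.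

The geometries come from B3LYP-D3(BJ)/def2-SVP; the barriers, electronic energies in the gas phase, count from the complex of the two partners. The two molecules first bind to a complex that lies 7.7 kcal/mol below them at B3LYP-D3(BJ)/def2-SVP; the saddle point lies above that complex and 3.7 kcal/mol below the separated molecules: hence the barriers here count from the complex. Keep basis-set superposition in mind: with a double-zeta basis, partners that sit close use each other's basis functions, so the complex and the saddle point both come out a few kcal/mol too low relative to the separated molecules. +1.6 kcal/mol: by so much this step's barrier moves from B3LYP-D3(BJ)/def2-SVP, 4.0 kcal/mol, to B3LYP-D3(BJ)/def2-TZVP, 5.6 kcal/mol. That move has a median of +1.4 kcal/mol in its class (308 steps computed alike) and runs from +0.8 kcal/mol to +1.9 kcal/mol in eight of ten: this step lies inside that span. In eight of ten or more of these steps the class's median, added to the barrier at B3LYP-D3(BJ)/def2-SVP, gave the barrier at B3LYP-D3(BJ)/def2-TZVP to within 0.6 kcal/mol: on a next step of the class computed alike allow for that much. On this step itself 4.0 kcal/mol with the median added gives 5.4 kcal/mol, 0.2 kcal/mol from the 5.6 kcal/mol at B3LYP-D3(BJ)/def2-TZVP: within that allowance; taken as it is, the barrier at B3LYP-D3(BJ)/def2-SVP misses that at B3LYP-D3(BJ)/def2-TZVP by 1.6 kcal/mol; this step is one of the 308 steps counted.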